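Start with what you can read off the drawing: `O=[c:2]1[o:8][c:7](-c2ccc(-c3cc(F)cc(F)c3)o2)[n:5][s:6]1>>O=[C:2]=[O:8].Fc1cc(F)cc(-c2ccc([C:7]#[N+:5][S-:6])o2)c1`. You have a five-membered ring of C2, O8, C7, N5 and S6. C2 carries the carbonyl oxygen and sits between O8 and S6. C7 sits between O8 and N5 and bears a furan ring. What has to go? C7-O8 and S6-C2 break, and carbon dioxide leaves with C2 and O8. The chain of C7, N5 and S6 stays on the furan.

Where is the change? Compare `O=[c:2]1[o:8][c:7](-c2ccc(-c3ccoc3)o2)[n:5][s:6]1`: a 3-furyl group replaces the 3,5-difluorophenyl group at the other end of the furan. That group sits on no reacting atom and next to none, with the furan between it and C7.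

What would you expect from the structures alone? The forecaster reasoned that C7 would take on partial positive character in the transition state. It expected a donor conjugated to C7 to lower the barrier. It judged that the 3-furyl group would donate through the furan into C7. The 3,5-difluorophenyl ring should pull density away from that carbon and slightly raise the barrier. The forecaster argued that both effects would be weak because of the distance. It concluded that the two barriers would be the same, with the 3-furyl member slightly lower.

Unless something else is named, an energy here is an electronic energy at ωB97M-V/def2-TZVP on geometries from B3LYP-D3(BJ)/def2-SVP in the gas phase, and a barrier is counted from the reactant at its lowest located minimum. As for the two barriers, the blind forecast that the two barriers would come out about the same does not hold: the barrier in electronic energy above the reactant at its lowest located minimum at ωB97M-V/def2-TZVP//B3LYP-D3(BJ)/def2-SVP in the gas phase for the 3-furyl member, 42.5 kcal/mol, is lower than that for the 3,5-difluorophenyl member, 43.9 kcal/mol. The blind forecast of 0.4 kcal/mol for the gap between the two barriers in electronic energy above the reactant at its lowest located minimum at ωB97M-V/def2-TZVP//B3LYP-D3(BJ)/def2-SVP in the gas phase came out 1.0 kcal/mol too small. Put as one difference, the barrier in electronic energy above the reactant at its lowest located minimum at ωB97M-V/def2-TZVP//B3LYP-D3(BJ)/def2-SVP in the gas phase of the 3-furyl member lies 1.4 kcal/mol below that of the 3,5-difluorophenyl member.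

Now turn to each transition state. C7 bears the furan, and the next bond to ask about is C7-O8. The bond orders are of Wiberg's kind, in the IAO basis, at B3LYP-D3(BJ)/def2-SVP. How long are the two breaking bonds? The 3,5-difluorophenyl member comes to 2.02 Å for C7-O8 and 2.23 Å for S6-C2 at the transition state of the 3,5-difluorophenyl member. The 3-furyl member shows 2.04 Å for C7-O8 and 2.17 Å for S6-C2 at the transition state of the 3-furyl member. The two members are about the same in the C7-O8 distance, the mean share of their change in bond order that the two breaking bonds have made and the synchronicity, all at the transition state.

What about S6-C2 on its own? S6-C2 at the transition state of the 3-furyl member, 2.17 Å, is shorter than that bond at the transition state of the 3,5-difluorophenyl member, 2.23 Å. Which bond is further along in each member? At the transition state of the 3,5-difluorophenyl member, S6-C2 is less advanced than C7-O8, and C7-O8 is further along than S6-C2 at the transition state of the 3-furyl member. Where on the path does the saddle point stand? The transition state is late in both members.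

Where does the step end? The reaction energy in electronic energy between the separate, relaxed molecules of the two sides at ωB97M-V/def2-TZVP//B3LYP-D3(BJ)/def2-SVP in the gas phase for the 3,5-difluorophenyl member, 22.2 kcal/mol, and that for the 3-furyl member, 21.8 kcal/mol, are about the same. One last look at the barriers: the barrier in electronic energy above the reactant at its lowest located minimum at B3LYP-D3(BJ)/def2-SVP in the gas phase for the 3,5-difluorophenyl member, 35.4 kcal/mol, and that for the 3-furyl member, 34.8 kcal/mol, are about the same.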